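`N#CC/[CH:6]=[CH:8]/[CH2:7][B:5](Cl)Cl>>N#CC[C@H:6]([CH:8]=[CH2:7])[B:5](Cl)Cl`

`COc1ccc(/[CH:6]=[CH:8]/[CH2:7][B:5](Cl)Cl)cc1>>COc1ccc([C@@H:6]([CH:8]=[CH2:7])[B:5](Cl)Cl)cc1`

Read from left to right, both reactions drawn here are of one class: each is a 1,3-borotropic shift of an allylboron compound.

Both members keep the same core: a chain of three carbons, C7, C8 and C6, with a boron atom, B5, on the methylene end C7 and two chlorines on that boron. In each reactant C6 and C8 are joined by a trans double bond, and each of these two carbons carries one hydrogen. The drawn change is common to both members: B5-C6 forms, B5-C7 breaks, C7-C8 rises to a double bond and C8-C6 drops to a single bond. The one group that differs sits directly on C6, an atom that gains a bond to boron. In the cyanomethyl member that group is a methylene carrying a cyano group; in the 4-methoxyphenyl member it is a benzene ring with a methoxy group para to C6. Neither group has a bond that forms or breaks as drawn. In the product of the cyanomethyl member, C6 carries B5 with its two chlorines, a hydrogen, the cyanomethyl group and a vinyl group made of C8 and C7. The product of the 4-methoxyphenyl member is built the same way, with the 4-methoxyphenyl group on C6.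

All barriers here are electronic energies in the gas phase; gaps of 1.0 kcal/mol or less are left uncalled; either member's barrier starts from the reactant at its lowest located minimum; no structure is optimised anew for either level: the geometries are those of B3LYP-D3(BJ)/def2-SVP.

The cyanomethyl member's barrier stands at 27.1 kcal/mol and the 4-methoxyphenyl member's at 28.8 kcal/mol at B3LYP/def2-SVP; between the two lies a gap of 1.7 kcal/mol, the cyanomethyl member being the lower.

At B3LYP-D3(BJ)/def2-SVP the barrier is 24.7 kcal/mol for the cyanomethyl member and 26.3 kcal/mol for the 4-methoxyphenyl member, a gap of 1.6 kcal/mol with the cyanomethyl member as the lower.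

Between B3LYP/def2-SVP and B3LYP-D3(BJ)/def2-SVP the two barriers move by -2.4 kcal/mol (the cyanomethyl member) and -2.5 kcal/mol (the 4-methoxyphenyl member): the gap (the 4-methoxyphenyl member's barrier less the cyanomethyl member's) goes from +1.7 kcal/mol to +1.6 kcal/mol and so moves by 0.1 kcal/mol.

Over 130 counted pairs, made of 95 reactions of this class, the sizes of the moves have these medians: 2.5 kcal/mol for a barrier, 0.6 kcal/mol for a gap; for eight of ten gaps the move is 1.1 kcal/mol or less; where the gap is called at B3LYP/def2-SVP, in 90 pairs, the order holds at B3LYP-D3(BJ)/def2-SVP in 83, turns in none and is too close to call in 7; this pair is among those counted.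

If a further pair of this class is in question, take the gap at B3LYP/def2-SVP as the estimate of the gap at B3LYP-D3(BJ)/def2-SVP, usually to within 1.1 kcal/mol; against a gap's 0.6 kcal/mol, a barrier's own median move is 2.5 kcal/mol: twice as much or more; these numbers leave aside how near either level comes to the truth.

The gap of this pair moves by 0.1 kcal/mol, which lies within the 1.1 kcal/mol that covers eight cases of ten; and the order stands: the lower barrier is the cyanomethyl member's at B3LYP/def2-SVP and at B3LYP-D3(BJ)/def2-SVP.

How often such an estimate holds was counted on some computed cases of the class; for further cases it may hold less often.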